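`CS[C:3](=[S:1])[O:7][c:2]1ccc(C#N)cc1>>CS[C:3]([S:1][c:2]1ccc(C#N)cc1)=[O:7]`

`CS[C:3](=[S:1])[O:7][c:2]1ccccc1>>CS[C:3]([S:1][c:2]1ccccc1)=[O:7]`

Each of the two reactions drawn here, read from left to right, is a 1,3 shift of an aryl group from oxygen to sulfur in O-aryl thiono compounds.

The cyano member and the hydrogen member share one core. Its central carbon, C3, carries a double bond to S1, a single bond to O7 and a single bond to an unlabelled sulfur atom that bears a methyl group. O7 links C3 to C2, a carbon of a six-membered aromatic ring. In both reactions, the C2-S1 bond forms and the C2-O7 bond breaks. In the same step, O7-C3 rises to a double bond and C3-S1 drops to a single bond. The one changed group lies on the ring. The reactant of the hydrogen member has a plain phenyl ring on O7, with a hydrogen atom at the para position. The reactant of the cyano member has a cyano group at that position. This ring carbon is para to C2, with two ring atoms between them along either side of the ring. The varied group therefore sits further off than the atoms next to a reacting atom. Each product is a dithiocarbonate: C3 is a carbonyl carbon double-bonded to O7, and S1 joins C3 to the aryl ring through C2. The para group of each member stays in place on the ring.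

One set of geometries, from B3LYP-D3(BJ)/def2-SVP, serves both levels; gaps of 1.0 kcal/mol or less are left uncalled; the kind of energy and the medium stay the same throughout: electronic energy, in the gas phase; either member's barrier starts from the reactant at its lowest located minimum.

At B3LYP/def2-SVP the calculation gives 38.2 kcal/mol for the cyano member and 40.7 kcal/mol for the hydrogen member: the cyano member has the lower barrier, by 2.5 kcal/mol.

The cyano member comes to a barrier of 38.1 kcal/mol at B3LYP-D3(BJ)/def2-SVP, the hydrogen member to one of 40.4 kcal/mol; between the two lies a gap of 2.3 kcal/mol, the cyano member being the lower.

Between B3LYP/def2-SVP and B3LYP-D3(BJ)/def2-SVP the two barriers move by -0.1 kcal/mol (the cyano member) and -0.3 kcal/mol (the hydrogen member); the hydrogen member's barrier less the cyano member's makes a gap of +2.5 kcal/mol before the change and of +2.3 kcal/mol after, a move of 0.2 kcal/mol.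

Across 43 counted pairs of 48 reactions in this class, a single barrier moves by a median of 0.3 kcal/mol, the gap of a pair by a median of 0.1 kcal/mol, signs left aside; eight of ten gaps stay within 0.6 kcal/mol; where the gap is called at B3LYP/def2-SVP, in 15 pairs, the order holds at B3LYP-D3(BJ)/def2-SVP in 13, turns in none and is too close to call in 2; the count takes in this pair too.

Should a further pair of this class come up, the gap at B3LYP/def2-SVP stands for the gap at B3LYP-D3(BJ)/def2-SVP, give or take 0.6 kcal/mol in eight cases of ten; the barriers themselves move at least twice as far: 0.3 kcal/mol in the median against 0.1 kcal/mol; these numbers leave aside how near either level comes to the truth.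

Worked on this pair: a move of 0.2 kcal/mol, within the allowance of 0.6 kcal/mol; the pair's order holds: the cyano member has the lower barrier at B3LYP/def2-SVP and at B3LYP-D3(BJ)/def2-SVP.

How often such an estimate holds was counted on some computed cases of the class; for further cases it may hold less often.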